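`O=Cc1cccc([C:4]#[N+:9][S-:6])c1.CO[CH:8]=[CH2:5]`

What sits on the reacting atoms as drawn? In both members an aryl ring hangs on C4, the carbon end of the chain C4, N9, S6. The alkene partner is the same in both, `[CH2:5]=[CH:8]OC`: the methoxy group stands on C8, and C5 is a bare methylene end. C4-C8 forms, S6-C5 forms, C4-N9 drops to a double bond, and C8-C5 drops to a single bond. The ring of `CO[C@@H:8]1[CH2:5][S:6][N:9]=[C:4]1c1cccc(C=O)c1` closes in this one step.

What has been changed? One group on the aryl ring: `O=Cc1cccc([C:4]#[N+:9][S-:6])c1` carries a formyl group and `Cc1cccc([C:4]#[N+:9][S-:6])c1` a methyl group. In each the group stands meta to the ring carbon that holds C4. It sits on no atom that gains a bond and on no neighbour of one.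

What should that do? The forecaster reasoned that the alkene's filled orbital would mainly meet the empty orbital of the dipole. It expected anything that lowers this empty orbital to lower the barrier. The forecaster thought a formyl group would pull on C4 by induction, while a methyl group would donate weakly. The forecaster reasoned that a meta group would reach C4 only through the ring. It expected the formyl member to have the lower barrier and put a figure on the gap.

Energies are given in electronic energy at ωB97M-V/def2-TZVP//B3LYP-D3(BJ)/def2-SVP in the gas phase, unless something else is named, and a barrier is counted from the separated molecules. On the direction of the effect: the blind forecast that the formyl member would have the lower barrier holds: the barrier in electronic energy above the separated molecules at ωB97M-V/def2-TZVP//B3LYP-D3(BJ)/def2-SVP in the gas phase for the methyl member, 13.6 kcal/mol, is higher than that for the formyl member, 12.5 kcal/mol. As for the size of the gap, the blind forecast of 1.5 kcal/mol for the gap by which the formyl member would lie below the other, both barriers taken in electronic energy above the separated molecules at ωB97M-V/def2-TZVP//B3LYP-D3(BJ)/def2-SVP in the gas phase, came out 0.4 kcal/mol too large, which counts as a hit.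

How far apart do the two barriers stand? The barrier in electronic energy above the separated molecules at ωB97M-V/def2-TZVP//B3LYP-D3(BJ)/def2-SVP in the gas phase of the methyl member lies 1.1 kcal/mol above that of the formyl member.

What happens at the saddle point itself? The atoms to watch are the four that C4-C8 and S6-C5 join. The charges are IAO charges and the bond orders are of Wiberg's kind, in the IAO basis, at B3LYP-D3(BJ)/def2-SVP. The two members are about the same in the share of its change in bond order that C4-C8 has made, the share of its change in bond order that S6-C5 has made, the charge on C4, the charge on S6, the charge on C8 and the charge on C5, all at the transition state. As for the place on the path, the transition state is early in both members.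

Where does the step end? The reaction energy in electronic energy between the separate, relaxed molecules of the two sides at ωB97M-V/def2-TZVP//B3LYP-D3(BJ)/def2-SVP in the gas phase for the methyl member, -46.8 kcal/mol, is higher than that for the formyl member, -49.0 kcal/mol.

One question remains: what do the energies of the geometry's own method give? There the formyl member has a 7.4 kcal/mol barrier in electronic energy above the separated molecules at B3LYP-D3(BJ)/def2-SVP in the gas phase for the formyl member. The methyl member has an 8.4 kcal/mol barrier in electronic energy above the separated molecules at B3LYP-D3(BJ)/def2-SVP in the gas phase for the methyl member.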